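`c12cccc(OC)c1n(CC1CCCCC1)c[c:2]2[C:1]([N:3]1[C:5](CN2CCC[C@H]2[CH2:6]1)(C)C)=[O:4]`

Notes on one amide, starting at the carbonyl. C1 carries O4 and joins C2, a carbon in the pyrrole part of an indole. That indole has a cyclohexylmethyl group on its ring nitrogen and a methoxy group on the benzene carbon beside that nitrogen's side of the ring fusion. At the other end, N3 sits in a piperazine ring between C5, a carbon bearing a pair of methyl groups, and C6, a methylene group. C6 leads to a ring-fusion carbon, the lone stereocentre here, shared with a pyrrolidine ring. The pyrrolidine nitrogen is also the second nitrogen of the piperazine, one methylene group away from C5. Here is the whole thing: `c12cccc(OC)c1n(CC1CCCCC1)c[c:2]2[C:1]([N:3]1[C:5](CN2CCC[C@H]2[CH2:6]1)(C)C)=[O:4]`.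

The step is a turn about the bond from carbon to nitrogen in a tertiary amide. O4 and C2 ride at one end, C5 and C6 at the other. Energies and structures were obtained with a neural network potential named OrbMol v2.

The drawing leaves several things open. Which of C5 and C6 lies on the side of O4 in each form? How far does N3 fold during the turn? Does C1-N3 stretch on the way up, and what do C1-C2 and C1-O4 do meanwhile? Does the indole stay still? What does the whole motion cost?

Torsions first. C5 and C6 trade places: C5 is on the side of O4 in the form it leaves, C6 in the form it reaches. The torsion angle O4-C1-N3-C6 runs from about 140° in the form it leaves to 69° in the transition structure and to about 15° in the form it reaches. The dihedral angle O4-C1-N3-C5 is about -10° in the form it leaves, -63° at the transition state and about -125° in the form it reaches. At the transition state C5 and C6 straddle the carbonyl plane and lean toward O4.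

Next, the three bonds at N3. The sum of the three bond angles at N3 is 351° in the form it leaves, about 340° in the transition state and 346° in the form it reaches. C1-N3 runs from 1.38 Å through 1.44 Å in the transition structure to 1.40 Å.

Then the other two bonds at C1. At the transition state C1-C2 reads 1.46 Å; it is 1.48 Å in the form it leaves and 1.48 Å in the form it reaches. At the saddle point C1-O4 stands at 1.21 Å; it is 1.22 Å in the form it leaves and 1.22 Å in the form it reaches. The group joined through C2-C1 turns as well.

On to the energies. Barriers count from the first minimum, as gas-phase electronic energy. From the form it leaves, the path takes a climb of 8.4 kcal/mol to the saddle point. The path started from one initial conformer. The second minimum sits 4.8 kcal/mol above the first. The second form then faces a barrier of 3.6 kcal/mol for the way back. OrbMol v2 imitates ωB97M-V/def2-TZVPD. One last note concerns N3. Just one of the two ways over the top was calculated.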